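`[CH2:9]=[N+:4]=[N-:6].COC[C:7](C)=[CH2:3]`

Two bonds have to be made in this step, C9-C7 and N6-C3, and no bond as drawn is broken outright. In `[CH2:9]=[N+:4]=[N-:6]` the methylene carbon C9 is doubly bonded to N4, which bears the positive formal charge, and N4 is doubly bonded to the terminal N6, which bears the negative one. In `COC[C:7](C)=[CH2:3]` the alkene carbon C7 carries a methyl group and a methoxymethyl group, while C3 is an unsubstituted methylene end. C9 goes to the substituted carbon and N6 to the methylene end. The drawn product `COC[C@:7]1(C)[CH2:9][N:4]=[N:6][CH2:3]1` is a five-membered ring. In it C9-N4 drops to a single bond and C7-C3 drops to a single bond, and both formal charges are gone. At the saddle point the reacting atoms form a ring of five atoms.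

How high is the barrier of this cycloaddition, and how does its value depend on the level at which it is evaluated? A convention is needed here: what follows is electronic energy at B3LYP-D3(BJ)/def2-SVP in the gas phase wherever nothing else is named, with each barrier counted from the separated molecules. The geometry's own level yields a barrier of 15.1 kcal/mol in electronic energy above the separated molecules at B3LYP-D3(BJ)/def2-SVP in the gas phase. For the whole step it returns a reaction energy of -33.4 kcal/mol in electronic energy between the separate, relaxed molecules of the two sides at B3LYP-D3(BJ)/def2-SVP in the gas phase.

What does the dispersion term contribute? With the term left out, the single points give a barrier of 21.9 kcal/mol in electronic energy above the separated molecules at B3LYP/def2-SVP//B3LYP-D3(BJ)/def2-SVP in the gas phase. As a separate statement, at B3LYP-D3(BJ)/def2-SVP, in electronic energy, the D3(BJ) dispersion term lowers the barrier, counted from the separated molecules, by 6.8 kcal/mol.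

What comes of exchanging the basis set alone? The result is a barrier of 13.2 kcal/mol in electronic energy above the separated molecules at B3LYP-D3(BJ)/6-31G(d)//B3LYP-D3(BJ)/def2-SVP in the gas phase. Against the geometry's own level, going from B3LYP-D3(BJ)/def2-SVP to B3LYP-D3(BJ)/6-31G(d)//B3LYP-D3(BJ)/def2-SVP, in electronic energy in the gas phase, lowers the barrier, counted from the separated molecules, by 1.9 kcal/mol.

The two remaining functionals are taken in turn. One of them, in that same basis set, furnishes a barrier of 15.8 kcal/mol in electronic energy above the separated molecules at M06-2X/6-31G(d)//B3LYP-D3(BJ)/def2-SVP in the gas phase. For this level, going from B3LYP-D3(BJ)/def2-SVP to M06-2X/6-31G(d)//B3LYP-D3(BJ)/def2-SVP, in electronic energy in the gas phase, moves the barrier, counted from the separated molecules, by 0.7 kcal/mol, which counts as about the same. With the triple-zeta basis set, going from B3LYP-D3(BJ)/def2-SVP to M06-2X/def2-TZVP//B3LYP-D3(BJ)/def2-SVP, in electronic energy in the gas phase, raises the barrier, counted from the separated molecules, by 4.8 kcal/mol. For the last level considered, going from B3LYP-D3(BJ)/def2-SVP to ωB97M-V/def2-TZVP//B3LYP-D3(BJ)/def2-SVP, in electronic energy in the gas phase, raises the barrier, counted from the separated molecules, by 3.7 kcal/mol. Its value for the whole step is a reaction energy of -38.4 kcal/mol in electronic energy between the separate, relaxed molecules of the two sides at ωB97M-V/def2-TZVP//B3LYP-D3(BJ)/def2-SVP in the gas phase.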